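In the reaction `O=[C:6]1[O:5][CH2:8][CH:3]=[CH:2][C@@H:9]1C1CC1>>O=[C:6]=[O:5].C1CC1/[CH:9]=[CH:2]\[CH:3]=[CH2:8]`, a cyclopropyl group sits on C9, and C9 lies between the carbonyl carbon C6 and the alkene carbon C2. The step drawn here, read from left to right, is a retro-hetero-Diels-Alder loss of carbon dioxide from a 3,6-dihydro-2-pyranone to a diene. The reactant `O=[C:6]1[O:5][CH2:8][CH:3]=[CH:2][C@@H:9]1C1CC1` has a six-membered ring of five carbons and one oxygen, running through C6, O5, C8, C3, C2 and C9. C6 carries the carbonyl oxygen, which bears no label, and is bonded to the ring oxygen O5, so these atoms make up a cyclic ester group. On its other side O5 is bonded to C8, a methylene carbon with two hydrogens. C8 is attached to C3, and C3 and C2 are the two carbons of the ring's carbon-carbon double bond, each with one hydrogen. C9 is a stereocentre: it holds one hydrogen, the cyclopropyl group, C2 and C6. The three-membered ring of the cyclopropyl group stays intact as drawn, and the carbonyl oxygen stays double-bonded to C6. Two ring bonds break: C9-C6 and C8-O5. C9-C2 rises to a double bond, as does C3-C8, while C2-C3 drops to a single bond. O5-C6 also rises to a double bond. C6 and O5 leave as carbon dioxide `O=[C:6]=[O:5]`, in which C6 now bears two double bonds to oxygen. The other four ring carbons make up the open-chain diene `[CH2:8]=[CH:3]/[CH:2]=[CH:9]\C1CC1`: C9 bears the cyclopropyl group and one hydrogen, C8 is a terminal methylene carbon, and the cyclopropyl group and C3 stand cis across the new C9-C2 double bond. Electronic energies in the gas phase, barriers from the reactant at its lowest located minimum; both levels on geometries from B3LYP-D3(BJ)/def2-SVP. From B3LYP/def2-SVP to B3LYP-D3(BJ)/def2-SVP this step's barrier goes from 44.5 kcal/mol to 43.1 kcal/mol: by -1.4 kcal/mol. The class's own record, 476 steps computed alike: a median move of -1.0 kcal/mol, eight of ten from -1.7 kcal/mol to -0.1 kcal/mol: this step lies inside that span. What to allow for on a next step of this class computed alike: 0.9 kcal/mol around the barrier at B3LYP/def2-SVP with the class's median added, as in eight of ten or more of these steps. For this step too the sum came within the allowance: 43.5 kcal/mol, 0.4 kcal/mol from its barrier at B3LYP-D3(BJ)/def2-SVP.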